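`CC[N+:9]([BH-:4](C)C)=[C:6](C)C`

Two methyl groups and H4 sit on B4, two methyl groups sit on C6, and an ethyl group sits on N9 in the reactant `CC[N+:9]([BH-:4](C)C)=[C:6](C)C`. This is a single molecule: dimethylborane, joined through B4 to N9, the nitrogen of the imine of acetone that carries the ethyl group. As drawn, N9 bears the plus charge, B4 bears the minus charge, and C6 is double-bonded to N9. H4 is the one hydrogen on boron, and C6 has no hydrogen. B4 and C6 are both bonded to N9, with no bond drawn between them. H4 moves from boron to carbon: B4-H4 breaks and H4-C6 forms in the same step, and C6-N9 drops to a single bond. In the product `CC[N:9]([B:4](C)C)[CH:6](C)C`, the formal charges are gone, C6 bears the former H4 as a new substituent, and B4 has lost its hydrogen.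

57 reactions that we have computed ourselves make up a card (the numbers of one class's reactions, counted together) of this reaction's class: each is, as drawn, a hydride shift from boron to carbon in the Lewis adduct of a borane and an imine; they all start from the adduct of borane, dimethylborane, or another borane with a hydrogen on boron, and the N-methylimine of cyclobutanone, an imine of formaldehyde, an imine of acetone, or an N-methyl ketimine with two identical carbon groups on the imine carbon, and have their barrier counted from that adduct, not from the free reactants. A barrier counts from the minimum at the reactant end of the path; all energies are electronic, at ωB97M-V/def2-TZVP//B3LYP-D3(BJ)/def2-SVP in the gas phase. Half of the card's barriers lie under 25.1 kcal/mol, half over it; the middle eight tenths reach from 20.9 kcal/mol to 28.8 kcal/mol. The card checks itself: one member is left out and estimated by the median of the rest, and so each in turn; the mean miss is 2.6 kcal/mol, and for 49% of the members the estimate comes within two kcal/mol. Without this reaction in the count the card's median, its estimate, is 25.0 kcal/mol. For this reaction the calculation gives a barrier of 25.1 kcal/mol. Held against the range that eight in ten of the card's barriers fill, this barrier lies inside it. The estimate came out 0.1 kcal/mol too low, a miss smaller than the card's mean error of 2.6 kcal/mol. At the saddle point, H4-C6 spans 1.88 Å to 1.99 Å over the card's middle eight tenths, is estimated at 1.93 Å and calculated at 1.88 Å; B4-H4 spans 1.25 Å to 1.27 Å over the card's middle eight tenths, is estimated at 1.26 Å and calculated at 1.27 Å.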